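In the step `COC(=O)[c:2]1o[cH:9][cH:7][cH:3]1.Clc1ccccc1[CH:5]=[O:4]>>COC(=O)[C@@:2]12O[C@@H:9]([CH:7]=[CH:3]1)[O:4][C@H:5]2c1ccccc1Cl`, the ester group sits on C2, beside the ring oxygen of the five-membered ring, and C9 stands on the other side of that oxygen with a hydrogen on it. The aldehyde carbon C5 carries the ortho-chlorophenyl group and is double-bonded to O4. As drawn, from left to right, this step is a hetero-Diels-Alder reaction of a diene with a heterodienophile. Two bonds form, C2-C5 and C9-O4. C3-C7 rises to a double bond, C2-C3 and C7-C9 drop to single bonds, and C5-O4 drops to a single bond. The transition state is endo, and its reacting atoms form a ring of six atoms.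

The forecaster reasoned that the step would destroy the stabilization of the furan ring. It reasoned that the ester group on C2 would make the diene a poorer donor. The forecaster thought that the strong carbonyl pi bond would leave little net gain. A costly climb to the saddle point was expected on these three counts. The forecaster expected an uphill reaction energy, since the lost ring stabilization and the strong carbonyl pi bond would outweigh the new sigma bonds.

The height of the saddle point is the first question. Energies are given in electronic energy at ωB97M-V/def2-TZVP//B3LYP-D3(BJ)/def2-SVP in the gas phase and a barrier is counted from the separated molecules, unless something else is named. The saddle point stands at a barrier of 23.0 kcal/mol at ωB97M-V/def2-TZVP//B3LYP-D3(BJ)/def2-SVP in the gas phase, in electronic energy, above the separated molecules. The blind forecast of 33.0 kcal/mol for the barrier in electronic energy above the separated molecules at ωB97M-V/def2-TZVP//B3LYP-D3(BJ)/def2-SVP in the gas phase was 10.0 kcal/mol too high.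

The bare electronic energy is only the first kind of energy on offer. Zero-point energy is the vibrational energy that a molecule keeps even in its lowest vibrational state. With this term the step shows a barrier of 24.1 kcal/mol at ωB97M-V/def2-TZVP//B3LYP-D3(BJ)/def2-SVP in the gas phase, in electronic energy with zero-point energy, above the separated molecules. Enthalpy brings a barrier of 23.5 kcal/mol at ωB97M-V/def2-TZVP//B3LYP-D3(BJ)/def2-SVP in the gas phase, in enthalpy, above the separated molecules. Free energy comes next, with a barrier of 38.3 kcal/mol at ωB97M-V/def2-TZVP//B3LYP-D3(BJ)/def2-SVP in the gas phase, in free energy (harmonic, 1 atm), above the separated molecules. Put as a shift, the barrier, counted from the separated molecules, rises by 15.3 kcal/mol when free energy (harmonic, 1 atm) takes the place of electronic energy at B3LYP-D3(BJ)/def2-SVP in the gas phase. The Grimme treatment of the low modes gives a barrier of 39.1 kcal/mol at ωB97M-V/def2-TZVP//B3LYP-D3(BJ)/def2-SVP in the gas phase, in free energy (low modes after Grimme, 1 atm), above the separated molecules. The other standard state gives a barrier of 36.4 kcal/mol at ωB97M-V/def2-TZVP//B3LYP-D3(BJ)/def2-SVP in the gas phase, in free energy (harmonic, 1 M), above the separated molecules and, with the Grimme treatment, a barrier of 37.2 kcal/mol at ωB97M-V/def2-TZVP//B3LYP-D3(BJ)/def2-SVP in the gas phase, in free energy (low modes after Grimme, 1 M), above the separated molecules.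

The count can also start from the complex that the two partners form. The saddle point then stands at a barrier of 29.6 kcal/mol at ωB97M-V/def2-TZVP//B3LYP-D3(BJ)/def2-SVP in the gas phase, in electronic energy, above the complex of the two partners. The same start brings a barrier of 31.9 kcal/mol at ωB97M-V/def2-TZVP//B3LYP-D3(BJ)/def2-SVP in the gas phase, in free energy (low modes after Grimme, 1 atm), above the complex of the two partners. Counted from the complex of the two partners the barrier in electronic energy at B3LYP-D3(BJ)/def2-SVP in the gas phase is 9.7 kcal/mol higher than counted from the separated molecules. The depth of the complex is no sharp number here: in a double-zeta basis close partners borrow each other's basis functions, and that lowers both the complex and the transition state by a few kcal/mol against the separated molecules.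

The last question is where the step leads. The step has a reaction energy of 4.7 kcal/mol at ωB97M-V/def2-TZVP//B3LYP-D3(BJ)/def2-SVP in the gas phase, in electronic energy, between the separate, relaxed molecules of the two sides. The blind forecast of 7.0 kcal/mol for the reaction energy in electronic energy between the separate, relaxed molecules of the two sides at ωB97M-V/def2-TZVP//B3LYP-D3(BJ)/def2-SVP in the gas phase was 2.3 kcal/mol too high. The path has a reaction energy of 11.0 kcal/mol at ωB97M-V/def2-TZVP//B3LYP-D3(BJ)/def2-SVP in the gas phase, in electronic energy, between the minima at the two ends of the path. The geometry method alone gives a reaction energy of 19.9 kcal/mol at B3LYP-D3(BJ)/def2-SVP in the gas phase, in electronic energy, between the minima at the two ends of the path.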